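The phenyl member is `N#C[C:7]1=[C:4](C#N)[C@H:11]2[CH2:2][CH2:6][C@@H:5]1[CH:10]=[C:8]2c1ccccc1>>N#C[c:7]1[c:4](C#N)[cH:11][c:8](-c2ccccc2)[cH:10][cH:5]1.[CH2:2]=[CH2:6]` and the bromo member is `N#C[C:7]1=[C:4](C#N)[C@H:11]2[CH2:2][CH2:6][C@@H:5]1[CH:10]=[C:8]2Br>>N#C[c:7]1[c:4](C#N)[cH:11][c:8](Br)[cH:10][cH:5]1.[CH2:2]=[CH2:6]`.

Taken from left to right as drawn, each of the two reactions is a retro-Diels-Alder loss of an alkene from a bicyclooctadiene to an arene.

Same in both: the bicyclic cage on the left and the two cyano groups, one on C7 and one on C4. Reading the labels on the left-hand side, C11 and C5 are the bridgeheads, and three bridges link them: C4 and C7, double-bonded to each other; C8 and C10, double-bonded as well; and the saturated pair C2 and C6. On the right-hand side of each reaction stand two separate molecules: an arene with the ring atoms C7, C4, C11, C8, C10 and C5, and ethene, made of C2 and C6.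

Two bonds are gone: C11-C2 and C5-C6. The right-hand side has no link between two atoms that were unlinked on the left. What it has are new bond types: C6-C2 rises to a double bond, and C11-C4, C11-C8, C7-C5 and C5-C10 gain double-bond character. C4-C7 and C10-C8, drawn double on the left, are arene ring bonds on the right.

The one thing changed is the group on C8: a phenyl ring in the phenyl member, a bromine atom in the bromo member. On the left, C8 is a doubly bonded carbon joined to C10 and to the bridgehead C11. The group therefore stands on an atom of C11-C8 and C10-C8, next to C11, one end of a broken bond. On the right it stands on the arene carbon between C11 and C10, directly across the ring from C7.

One definition serves both members: right-hand side less left-hand side, taken between the separate, relaxed molecules of the two sides; neither the kind of energy nor the level changes: each number is an electronic reaction energy at B3LYP-D3(BJ)/def2-SVP; lower means further towards the negative; at 1.0 kcal/mol or less apart, two reaction energies are too close to call; in the solvent model no structure is relaxed again: reactants and products stand as optimised in the gas phase.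

For the reaction energy in the gas phase the calculation returns 4.3 kcal/mol for the phenyl member and 4.9 kcal/mol for the bromo member: too close to call, the difference being 0.6 kcal/mol.

In a conductor-like polarizable continuum model of acetonitrile, 3.2 kcal/mol is computed as the reaction energy of the phenyl member, 4.3 kcal/mol as that of the bromo member: the phenyl member is lower in reaction energy by 1.1 kcal/mol.

The difference, the bromo member's reaction energy less the phenyl member's, is what a formal exchange would cost or give: the bromo member's reaction forwards together with the phenyl member's backwards.

The phenyl member's reaction energy shifts by -1.1 kcal/mol between the gas phase and the conductor-like model of acetonitrile; the bromo member's shifts by -0.6 kcal/mol; the difference was +0.6 kcal/mol and becomes +1.1 kcal/mol: a change of 0.5 kcal/mol.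

For this class the count runs over 62 pairs, which draw on 62 reactions: the median shift of a reaction energy is 1.3 kcal/mol in size, the median change of a difference 0.2 kcal/mol; eight in ten differences change by 0.5 kcal/mol or less; a lower member can be named in the gas phase in 26 pairs: in the conductor-like model of acetonitrile the same member is lower in 22, the other in none, and the call is too close in 4; the pairs counted for the class include this pair.

For a pair of the class that was not counted, the difference in the gas phase is kept as the estimate in the conductor-like model of acetonitrile, with 0.5 kcal/mol either way covering eight cases out of ten; the lower member stays the lower in 22 of 26 pairs that can be ranked; single reaction energies are shifted at least twice as much, 1.3 kcal/mol against 0.2 kcal/mol in the median; whether the continuum model is right in itself, these counts do not say.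

In this pair the difference changes by 0.5 kcal/mol, within the rule's 0.5 kcal/mol; no ranking can be given in the gas phase; in the conductor-like model of acetonitrile the phenyl member is the lower.

How often such an estimate holds was counted on some computed cases of the class; for further cases it may hold less often.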